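Student: When people quote "the barrier" for this step, which number do they mean, given that several seem to be on offer?

Tutor: Begin with the bonds in the step itself, `C[C:7]1=[C:2](c2ccco2)[C@H:8]2CC[C@@H:5]1[C:6]2=[O:4]>>C[C:7]1=[CH:5]CC[CH:8]=[C:2]1c1ccco1.[C-:6]#[O+:4]`. C8-C6 and C5-C6 have to break, and those are the two bonds lost outright; no new pair of atoms gets joined. C8-C2 rises to a double bond and C7-C5 rises to a double bond, while C2-C7 drops to a single bond. C6-O4 is drawn as a double bond in the ketone and as a triple bond in carbon monoxide.

Now read the reactant again with those changes in mind. C6 is the carbonyl carbon, and it bridges C8 and C5. C2 carries the furan ring and C7 carries the methyl group, and both groups stay on those atoms in the product. There the ring holds two double bonds, C7-C5 and C8-C2, joined through C2-C7.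

As drawn, from left to right, this step is a cheletropic loss of carbon monoxide from a cyclic ketone to a diene.

Between these two ends lies one saddle point, and your question is really about that point. How high does it stand above the reactant? And with the geometries left untouched, how far does that height move from one method to another?

A height needs its terms named. The level is ωB97M-V/def2-TZVP//B3LYP-D3(BJ)/def2-SVP in the gas phase and the energies are given in electronic energy, unless something else is named; a barrier is counted from the reactant at its lowest located minimum. On those terms, the step has a barrier of 41.0 kcal/mol in electronic energy above the reactant at its lowest located minimum at ωB97M-V/def2-TZVP//B3LYP-D3(BJ)/def2-SVP in the gas phase.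

That is one number for one saddle point. Now keep the structures exactly where they are and change only the method that assigns them an energy. With the saddle point and the minima on both sides kept as optimised at B3LYP-D3(BJ)/def2-SVP, the barrier in electronic energy above the reactant at its lowest located minimum in the gas phase comes to 37.7 kcal/mol at B3LYP-D3(BJ)/def2-SVP, 34.9 kcal/mol at B3LYP-D3(BJ)/def2-TZVP, 44.9 kcal/mol at PBE0-D3(BJ)/def2-SVP, 42.4 kcal/mol at PBE0-D3(BJ)/def2-TZVP and 41.0 kcal/mol at ωB97M-V/def2-TZVP.

The method that produced the geometries makes a convenient reference, and each of the others can be read against it. For the second entry in that line, set against B3LYP-D3(BJ)/def2-SVP, B3LYP-D3(BJ)/def2-TZVP//B3LYP-D3(BJ)/def2-SVP lowers the barrier, counted from the reactant at its lowest located minimum, by 2.8 kcal/mol, both in electronic energy in the gas phase. For the third entry, set against B3LYP-D3(BJ)/def2-SVP, PBE0-D3(BJ)/def2-SVP//B3LYP-D3(BJ)/def2-SVP raises the barrier, counted from the reactant at its lowest located minimum, by 7.2 kcal/mol, both in electronic energy in the gas phase. And for the fourth, set against B3LYP-D3(BJ)/def2-SVP, PBE0-D3(BJ)/def2-TZVP//B3LYP-D3(BJ)/def2-SVP raises the barrier, counted from the reactant at its lowest located minimum, by 4.6 kcal/mol, both in electronic energy in the gas phase.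

That leaves the place where the step leads, the diene and carbon monoxide. The path has a reaction energy of 12.8 kcal/mol in electronic energy between the minima at the two ends of the path at B3LYP-D3(BJ)/def2-SVP in the gas phase. The step has a reaction energy of 9.4 kcal/mol in electronic energy between the minima at the two ends of the path at ωB97M-V/def2-TZVP//B3LYP-D3(BJ)/def2-SVP in the gas phase.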